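The first reactant, `[CH2:8]=[CH:5][C:9](=[CH2:7])C#N`, is a chain of four carbon atoms, C8, C5, C9 and C7, with methylene ends at C8 and C7 and a cyano group on the inner carbon C9. The second reactant, `C=C[CH:6]=[O:3]`, has a carbonyl group, C6 and O3, and C6 also bears a vinyl group that takes no part in the bond changes. The labelled reaction is `N#C[C:9]([CH:5]=[CH2:8])=[CH2:7].C=C[CH:6]=[O:3]>>C=C[C@@H:6]1[CH2:8][CH:5]=[C:9](C#N)[CH2:7][O:3]1`. In the product `C=C[C@@H:6]1[CH2:8][CH:5]=[C:9](C#N)[CH2:7][O:3]1`, C8-C6 is a new bond and C7-O3 is a new bond, so the four-carbon chain and the carbonyl group are joined into a six-membered ring that contains one oxygen atom. Within the chain, C8-C5 drops to a single bond, C9-C7 drops to a single bond, and C5-C9 rises to a double bond. C6-O3 drops to a single bond. The cyano group ends up on the ring double bond, and the vinyl group on the stereocentre C6 next to the ring oxygen. At the saddle point the reacting atoms form a ring of six atoms, and its shape is exo. The saddle point and the minima on both sides were optimised at B3LYP-D3(BJ)/def2-SVP, and every other level enters as a single point on those geometries.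

How high is the barrier of this step, and what does a change of level do to it? For all energies that follow, the level is B3LYP-D3(BJ)/def2-SVP in the gas phase and the energies are given in electronic energy, unless something else is named; a barrier is counted from the separated molecules. The other levels are taken one after another, starting from the geometry's own. With the Minnesota level, going from B3LYP-D3(BJ)/def2-SVP to M06-2X/6-311+G(d,p)//B3LYP-D3(BJ)/def2-SVP, in electronic energy in the gas phase, raises the barrier, counted from the separated molecules, by 4.0 kcal/mol. Next, going from B3LYP-D3(BJ)/def2-SVP to PBE0-D3(BJ)/def2-TZVP//B3LYP-D3(BJ)/def2-SVP, in electronic energy in the gas phase, moves the barrier, counted from the separated molecules, by 0.1 kcal/mol, which counts as about the same. For the range-separated level, going from B3LYP-D3(BJ)/def2-SVP to ωB97X-D/def2-SVP//B3LYP-D3(BJ)/def2-SVP, in electronic energy in the gas phase, raises the barrier, counted from the separated molecules, by 4.1 kcal/mol.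

What are the barriers themselves? In the same order of levels, the barrier in electronic energy above the separated molecules in the gas phase, always with the saddle point and the minima on both sides as optimised at B3LYP-D3(BJ)/def2-SVP, comes to 21.3 kcal/mol at B3LYP-D3(BJ)/def2-SVP, 25.3 kcal/mol at M06-2X/6-311+G(d,p), 21.4 kcal/mol at PBE0-D3(BJ)/def2-TZVP and 25.4 kcal/mol at ωB97X-D/def2-SVP.

How does the energy of the ring product stand against that of the two reactants? The optimisation level yields a reaction energy in electronic energy between the separate, relaxed molecules of the two sides at B3LYP-D3(BJ)/def2-SVP in the gas phase that comes to -25.0 kcal/mol. The first single point has a reaction energy in electronic energy between the separate, relaxed molecules of the two sides at M06-2X/6-311+G(d,p)//B3LYP-D3(BJ)/def2-SVP in the gas phase that comes to -26.8 kcal/mol. Then comes a reaction energy in electronic energy between the separate, relaxed molecules of the two sides at PBE0-D3(BJ)/def2-TZVP//B3LYP-D3(BJ)/def2-SVP in the gas phase that comes to -28.9 kcal/mol. The remaining single point shows a reaction energy in electronic energy between the separate, relaxed molecules of the two sides at ωB97X-D/def2-SVP//B3LYP-D3(BJ)/def2-SVP in the gas phase that comes to -30.8 kcal/mol.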